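`CCC(=O)[C:1]1=[CH:5][C@H:7](c2ccccc2)[N:9]=[N:6][CH2:3]1`

In the reaction as drawn, a propanoyl group sits on C1 and a phenyl group on C7: `CCC(=O)[C:1]1=[CH:5][C@H:7](c2ccccc2)[N:9]=[N:6][CH2:3]1>>CCC(=O)[C:1](/[CH:5]=[CH:7]\c1ccccc1)=[CH2:3].[N:9]#[N:6]`. The step drawn here, read from left to right, is a retro-Diels-Alder loss of dinitrogen from a 3,6-dihydropyridazine to a diene. The reactant `CCC(=O)[C:1]1=[CH:5][C@H:7](c2ccccc2)[N:9]=[N:6][CH2:3]1` is a six-membered ring that holds two adjacent nitrogen atoms joined by a double bond, and also one carbon-carbon double bond. C1 is double-bonded to C5 and singly bonded to C3, a methylene carbon, and the carbonyl carbon of the propanoyl group is attached directly to C1. C5 carries one hydrogen and links C1 to C7. C7 is a stereocentre, bearing one hydrogen and the phenyl group, and is bonded to N9, while N6 is bonded to C3. The product side holds two separate molecules, the open-chain diene `[CH2:3]=[C:1](/[CH:5]=[CH:7]\c1ccccc1)C(=O)CC` and dinitrogen, `[N:9]#[N:6]`. C7-N9 breaks and C3-N6 breaks. C7-C5 rises to a double bond, C1-C3 rises to a double bond, C5-C1 drops to a single bond, and N6-N9 rises to a triple bond. The four carbons of the diene run in the sequence C3, C1, C5, C7, with C3 as a terminal methylene carbon and the propanoyl group on the internal atom C1. C7 is now an alkene carbon with one hydrogen and the phenyl group, and the phenyl group is drawn cis to C1 across C7-C5. The stereocentre of the reactant is gone.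
Reaction energies are differences between the separate, relaxed molecules of the two sides; electronic energies in the gas phase are used throughout; both levels are run on one set of geometries, from B3LYP-D3(BJ)/def2-SVP. The reaction energy of this step is -38.0 kcal/mol at M06-2X/def2-TZVP, -36.7 kcal/mol at ωB97M-V/def2-TZVP, a shift of +1.3 kcal/mol. In this class, with 345 steps counted, the shift has its median at +1.1 kcal/mol; +0.6 kcal/mol to +1.8 kcal/mol holds eight of ten; among those counted, this step lies inside that span. On a further step of the class, the estimate of the reaction energy at ωB97M-V/def2-TZVP is the value at M06-2X/def2-TZVP plus 1.1 kcal/mol, give or take 0.7 kcal/mol, that span's farthest reach from its median; what the margin covers is the shift's spread among the counted steps, not the error of either level. For this step the rule yields -38.0 kcal/mol plus 1.1 kcal/mol, that is -36.9 kcal/mol; at ωB97M-V/def2-TZVP the calculation gives -36.7 kcal/mol; the difference, 0.2 kcal/mol, is inside the margin.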